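Notes to self on the addition of `[N-:7]=[N+:6]=[O:1]` to `[CH2:8]=[C:2](CC)C(=O)OC`, starting from the drawn structures. The three-atom partner is a chain O1, N6, N7, with the formal positive charge on the middle atom N6 and the formal negative charge on the terminal N7. The alkene partner has a double bond between C2 and C8. C2 carries two groups, an ethyl group and a methyl ester group. C8 is a plain methylene end with only hydrogens on it.

The labelled reaction is `[N-:7]=[N+:6]=[O:1].CC[C:2](C(=O)OC)=[CH2:8]>>CC[C@:2]1(C(=O)OC)[O:1][N:6]=[N:7][CH2:8]1`. Two bonds are made: O1-C2 forms and N7-C8 forms. That puts the oxygen end on the carbon with the ethyl and ester groups and the nitrogen end on the methylene carbon. C2-C8 and O1-N6 each drop to a single bond as drawn. The product `CC[C@@:2]1(C(=O)OC)[CH2:8][N:7]=[N:6][O:1]1` is a five-membered heterocycle, and C2 has become a stereocentre with four different neighbours: ethyl, ester, O1 and C8.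

At the saddle point the reacting atoms O1, C2, C8, N7 and N6 form a ring of five atoms, and the ester carbonyl group is s-cis to the reacting C2-C8 double bond. The saddle point and the minima on both sides were optimised at B3LYP-D3(BJ)/def2-SVP in the gas phase; every other level here is a single point on those structures.

Questions to keep open. How high is the barrier at the level of the geometries? What does each of the other levels give for it? What does each give for the reaction energy?

Convention before any energy: what follows is electronic energy at B3LYP-D3(BJ)/def2-SVP in the gas phase wherever nothing else is named, with each barrier counted from the separated molecules.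

For the geometry's own level the computed result is a barrier in electronic energy above the separated molecules at B3LYP-D3(BJ)/def2-SVP in the gas phase that comes to 22.1 kcal/mol. Alongside it stands a reaction energy of -5.5 kcal/mol in electronic energy between the separate, relaxed molecules of the two sides at B3LYP-D3(BJ)/def2-SVP in the gas phase.

Now the single points, one name after another, beginning with the two that keep the basis set of the optimisation. The next level yields a barrier in electronic energy above the separated molecules at PBE0-D3(BJ)/def2-SVP//B3LYP-D3(BJ)/def2-SVP in the gas phase that comes to 22.2 kcal/mol. As for the shift, set against B3LYP-D3(BJ)/def2-SVP, PBE0-D3(BJ)/def2-SVP//B3LYP-D3(BJ)/def2-SVP moves the barrier, counted from the separated molecules, by 0.1 kcal/mol, which counts as about the same, both in electronic energy in the gas phase. Its product side comes out with a reaction energy of -10.4 kcal/mol in electronic energy between the separate, relaxed molecules of the two sides at PBE0-D3(BJ)/def2-SVP//B3LYP-D3(BJ)/def2-SVP in the gas phase.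

Then comes a barrier in electronic energy above the separated molecules at ωB97X-D/def2-SVP//B3LYP-D3(BJ)/def2-SVP in the gas phase that comes to 26.5 kcal/mol. Here set against B3LYP-D3(BJ)/def2-SVP, ωB97X-D/def2-SVP//B3LYP-D3(BJ)/def2-SVP raises the barrier, counted from the separated molecules, by 4.4 kcal/mol, both in electronic energy in the gas phase. The calculation also finds a reaction energy of -9.8 kcal/mol in electronic energy between the separate, relaxed molecules of the two sides at ωB97X-D/def2-SVP//B3LYP-D3(BJ)/def2-SVP in the gas phase.

The remaining level differs in basis set as well. Its single points give a barrier in electronic energy above the separated molecules at M06-2X/def2-TZVP//B3LYP-D3(BJ)/def2-SVP in the gas phase that comes to 31.0 kcal/mol. The same single points give a reaction energy of -7.7 kcal/mol in electronic energy between the separate, relaxed molecules of the two sides at M06-2X/def2-TZVP//B3LYP-D3(BJ)/def2-SVP in the gas phase. For the shift, set against B3LYP-D3(BJ)/def2-SVP, M06-2X/def2-TZVP//B3LYP-D3(BJ)/def2-SVP raises the barrier, counted from the separated molecules, by 8.9 kcal/mol, both in electronic energy in the gas phase.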